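`C[C@@H:9]([OH:8])[C@@H:6](O)[O:3]N`

A hydroxyl group on C9 and an aminooxy group on the neighbouring C6 stand at the reacting atoms of `C[C@@H:9]([OH:8])[C@@H:6](O)[O:3]N>>C[C@H:9]([O:3]N)[CH:6](O)[OH:8]`. Two carbon-oxygen bonds form and two carbon-oxygen bonds break: this pattern the step shares with the other members of its class, steps that start from one molecule, all from two public data sets, all recomputed alike. The sorting looks at the changing bonds and at which of them share an atom, at nothing beyond in the molecule; the members hold up to 9 non-hydrogen atoms. The reactant is an open three-carbon chain with a methyl group at one end, C9 in the middle and C6 at the other end. C9 bears one hydrogen and O8, a hydroxyl oxygen. C6 bears one hydrogen, a second hydroxyl group and O3, and O3 is bonded to the nitrogen of an amino group. Both C6 and C9 are stereocentres as drawn in the reactant. The two oxygens O3 and O8 exchange carbons. At C6, the bond C6-O3 breaks and C6-O8 forms; at C9, the bond C9-O8 breaks and C9-O3 forms. At the saddle point, C6, O8, C9 and O3 form a ring of four atoms. The product has the aminooxy group on C9 and two hydroxyl groups on C6, which as drawn is no longer a stereocentre. Barriers from the minimum at the reactant end of the path, in electronic energy, in the gas phase, on geometries optimised at B3LYP-D3(BJ)/def2-SVP. This step's barrier is 85.9 kcal/mol at M06-2X/def2-TZVP and 80.2 kcal/mol at ωB97M-V/def2-TZVP: it moves by -5.7 kcal/mol. That move has a median of -5.4 kcal/mol in its class (127 steps computed alike) and runs from -6.3 kcal/mol to -3.8 kcal/mol in eight of ten: this step lies inside that span. In eight of ten or more of these steps the class's median, added to the barrier at M06-2X/def2-TZVP, gave the barrier at ωB97M-V/def2-TZVP to within 1.6 kcal/mol: on a next step of the class computed alike allow for that much. Taken as it is, this step's barrier at M06-2X/def2-TZVP misses the one at ωB97M-V/def2-TZVP by 5.7 kcal/mol; with the median added it reads 80.5 kcal/mol and misses by 0.3 kcal/mol: within the allowance. This step is itself among the 127 steps counted.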